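`C/[CH:2]=[N+:8](/C)[O-:1].CO[C:7](C)=[CH2:6]`

Two bonds have to be made, C2-C7 and O1-C6, in `C/[CH:2]=[N+:8](/C)[O-:1].CO[C:7](C)=[CH2:6]>>CO[C@@:7]1(C)[C@@H:2](C)[N:8](C)[O:1][CH2:6]1`. No bond breaks outright in this drawing, but C2-N8 drops to a single bond and C7-C6 drops to a single bond. As drawn, from left to right, this step is a 1,3-dipolar cycloaddition of a nitrone to an alkene.

I read the partners the way I read any pair of starting materials. C2 carries a methyl group and a hydrogen, and it is bonded to N8, which carries a methyl group and O1. On the other partner, C7 carries a methoxy group and a methyl group, and C6 is the bare methylene end. The product `CO[C@:7]1(C)[CH2:6][O:1][N:8](C)[C@@H:2]1C` has a ring of five atoms, O1, N8, C2, C7 and C6, with the methoxy group still on C7.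

The saddle point between the two sides is endo, with the methyl group on the alkene as the reference group. It and the minima on both sides were optimised at B3LYP-D3(BJ)/def2-SVP in gas phase, and every other level here is a single point on those same geometries.

Anyone planning around a barrier needs to ask two things. How high is it? And how much does the figure depend on the level used to work it out?

Here the level is B3LYP-D3(BJ)/def2-SVP in the gas phase, energies are told in electronic energy and a barrier is measured from the separated molecules, save where something else is named. Now take the other levels one at a time, on the same structures. Going from B3LYP-D3(BJ)/def2-SVP to M06-2X/6-31G(d)//B3LYP-D3(BJ)/def2-SVP, in electronic energy in the gas phase, raises the barrier, counted from the separated molecules, by 1.1 kcal/mol. The next level brings a new functional and a new basis set. Going from B3LYP-D3(BJ)/def2-SVP to PBE0-D3(BJ)/def2-TZVP//B3LYP-D3(BJ)/def2-SVP, in electronic energy in the gas phase, raises the barrier, counted from the separated molecules, by 4.9 kcal/mol. The basis set stays and the functional is swapped. Going from B3LYP-D3(BJ)/def2-SVP to ωB97M-V/def2-TZVP//B3LYP-D3(BJ)/def2-SVP, in electronic energy in the gas phase, raises the barrier, counted from the separated molecules, by 6.7 kcal/mol. The last level keeps that basis set again, with yet another functional. Going from B3LYP-D3(BJ)/def2-SVP to ωB97X-D/def2-TZVP//B3LYP-D3(BJ)/def2-SVP, in electronic energy in the gas phase, raises the barrier, counted from the separated molecules, by 8.8 kcal/mol.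

Next come the barriers themselves, in the same order of levels. One set of structures, the saddle point and the minima on both sides as optimised at B3LYP-D3(BJ)/def2-SVP, gives a barrier in electronic energy above the separated molecules in the gas phase of 20.3 kcal/mol at B3LYP-D3(BJ)/def2-SVP, 21.4 kcal/mol at M06-2X/6-31G(d), 25.2 kcal/mol at PBE0-D3(BJ)/def2-TZVP, 27.0 kcal/mol at ωB97M-V/def2-TZVP and 29.1 kcal/mol at ωB97X-D/def2-TZVP.

That leaves the other end of the path: how far down does the product lie? For the ring against its two parents, the calculation has a reaction energy that comes to -20.5 kcal/mol in electronic energy between the separate, relaxed molecules of the two sides at B3LYP-D3(BJ)/def2-SVP in the gas phase. On the same structures, the next figure is a reaction energy that comes to -30.5 kcal/mol in electronic energy between the separate, relaxed molecules of the two sides at M06-2X/6-31G(d)//B3LYP-D3(BJ)/def2-SVP in the gas phase. Then comes a reaction energy that comes to -21.1 kcal/mol in electronic energy between the separate, relaxed molecules of the two sides at PBE0-D3(BJ)/def2-TZVP//B3LYP-D3(BJ)/def2-SVP in the gas phase. After it stands a reaction energy that comes to -24.2 kcal/mol in electronic energy between the separate, relaxed molecules of the two sides at ωB97M-V/def2-TZVP//B3LYP-D3(BJ)/def2-SVP in the gas phase. The final figure is a reaction energy that comes to -20.1 kcal/mol in electronic energy between the separate, relaxed molecules of the two sides at ωB97X-D/def2-TZVP//B3LYP-D3(BJ)/def2-SVP in the gas phase.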